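`COC(=O)[N-:4][N+:6](C)=[CH2:7].C[CH:2]=[CH2:9]>>COC(=O)[N:4]1[N:6](C)[CH2:7][CH2:9][C@H:2]1C`

`COC(=O)[N-:4][N+:6](C)=[CH2:7].O=C[CH:2]=[CH2:9]>>COC(=O)[N:4]1[N:6](C)[CH2:7][CH2:9][C@@H:2]1C=O`

One class holds both reactions shown: taken from left to right as drawn, either one is a 1,3-dipolar cycloaddition of an azomethine imine to an alkene.

The two reactions differ at one place: the methyl member carries a methyl group on C2 of the alkene, and the formyl member carries a formyl group there. On the left-hand side of each stand two separate molecules. One is the azomethine imine, with a methoxycarbonyl group on the negatively charged N4, and with a methyl group and a double bond to the methylene carbon C7 on the positively charged N6. The other is the alkene, whose double bond joins C2 to the methylene carbon C9. On the right-hand side of each stands one uncharged molecule, built around a five-membered ring with two neighbouring nitrogens. In both reactions, C7-C9 and N4-C2 form as new bonds. C7-N6 drops to a single bond, C9-C2 drops to a single bond, and the formal charges on N4 and N6 are gone. The changed group is bonded to C2 on both sides, and C2 is itself an atom whose bonds change: on the left-hand side the group stands on an alkene carbon, on the right-hand side on the ring carbon bonded to N4.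

A difference of 1.0 kcal/mol or less is too close to call; above that, the lower reaction energy is the more negative or less positive one; the level B3LYP-D3(BJ)/def2-SVP and the gas phase are common to the four reaction energies; right-hand side less left-hand side, taken between the separate, relaxed molecules of the two sides: that is either member's reaction energy; structures are not part of the comparison: reactants and products are those of B3LYP-D3(BJ)/def2-SVP, and so are the harmonic frequencies; a molecule's zero-point-corrected energy takes in, beside the electronic energy, the energy that its harmonic vibrations keep at absolute zero.

In electronic energy the reaction energy of the methyl member is -50.8 kcal/mol and that of the formyl member -49.2 kcal/mol: the methyl member is lower in reaction energy by 1.6 kcal/mol.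

Taken in the zero-point-corrected energy, the reaction energy is -45.7 kcal/mol in the methyl member's case and -44.6 kcal/mol in the formyl member's, so that the methyl member lies 1.1 kcal/mol lower.

Subtracting the methyl member's reaction energy from the formyl member's gives the energy of a formal exchange: the formyl member's reaction forwards, the methyl member's backwards.

The methyl member's reaction energy shifts by +5.1 kcal/mol between electronic energy and the zero-point-corrected energy; the formyl member's shifts by +4.6 kcal/mol; the difference was +1.6 kcal/mol and becomes +1.1 kcal/mol: a change of 0.5 kcal/mol.

For 113 pairs from 146 reactions of the class, the median shift of a reaction energy is 4.8 kcal/mol in size, the median change of a difference 0.3 kcal/mol; eight in ten differences change by 0.5 kcal/mol or less; of 82 pairs with a lower member in electronic energy, that member is still the lower in the zero-point-corrected energy in 77, the other one in none, and the call is too close in 5; that count includes this pair.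

On a further pair from this class, estimate the difference in the zero-point-corrected energy by the one in electronic energy; eight times out of ten the two lie within 0.5 kcal/mol; in 77 of the 82 ranked pairs the lower member stays the same; for a single reaction energy the median shift is 4.8 kcal/mol, two times the difference's 0.3 kcal/mol or more; the accuracy of the harmonic treatment is not what these counts test.

This pair's own difference changes by 0.5 kcal/mol between the two settings, within the rule's 0.5 kcal/mol; the ranking is the same both times: the methyl member lies lower in electronic energy and in the zero-point-corrected energy.

How often such an estimate holds was counted on some computed cases of the class; for further cases it may hold less often.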